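How far along its path does the saddle point of this step lie, how does that position go with the reaction energy inside its class and from class to class, and does this step go with its class?

At the reactant end of the path, before any bond has started to change, there is a single molecule: an acetate ester whose alcohol part is a two-carbon chain capped by an isopropoxy group. The step as drawn is `CC(C)O[CH2:8][CH2:5][O:9][C:6](C)=[O:7]>>C[C:6]([OH:7])=[O:9].CC(C)O[CH:8]=[CH2:5]`. As drawn, from left to right, this step is an ester pyrolysis (syn elimination of an acid from a carboxylic or carbonic ester).

Read along its chain, the reactant has an isopropyl group on an ether oxygen, and that oxygen sits on C8. C8 also carries H8, a second hydrogen and C5. C5 carries two hydrogens and the ester oxygen O9. O9 is joined to the carbonyl carbon C6, which bears a methyl group and the carbonyl oxygen O7. The ether oxygen is thus a direct substituent on C8, one of the reacting atoms, and the methyl group is a direct substituent on C6. C5 carries no group other than O9.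

The step takes one molecule to two. One bond forms and two break: H8-O7 forms, H8-C8 breaks and C5-O9 breaks. Three other bonds change order in the same step: C8-C5 rises to a double bond, O9-C6 rises to a double bond and C6-O7 drops to a single bond. None of the bonds inside the isopropoxy group changes, and neither does the bond from C6 to its methyl group. At the saddle point the reacting atoms form a ring of six atoms, running through H8, O7, C6, O9, C5 and C8.

At the product end stand two molecules. One is acetic acid: C6 still bears its methyl group, O9 is now the carbonyl oxygen, and O7 is the hydroxyl oxygen holding the former H8. The two oxygens of the ester group have traded roles. The other is isopropyl vinyl ether: C8 keeps the isopropoxy group and its second hydrogen, and C5 is a methylene end.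

Counted from the minimum at the reactant end of the path, the energies are electronic, at B3LYP-D3(BJ)/def2-SVP in the gas phase; how far a bond has come is measured by the share made of its change in Wiberg bond order from end to end of the path. 49.2 kcal/mol up to the saddle point, +6.7 kcal/mol from end to end of the path. The saddle point in numbers: H8-O7 1.32 Å (bond order 0.35), H8-C8 1.32 Å (bond order 0.47) and C5-O9 2.02 Å (bond order 0.36). On the mean the three forming and breaking bonds have come 52% of their way at the saddle point; the 208 steps of its class computed alike show a median of 53%, eight of ten between 50% and 55%: this step lies inside that span. Of these steps the half with a reaction energy of +8.8 kcal/mol or under has its saddle points at a median of 52%, the other half at 53%: within a point of each other: in this class the two halves do not part; this step is of the less uphill half. Its class beside two others computed alike, in the order of their median reaction energies; each gives that median and the median of how far the bonds have come at the saddle points: 32 steps of the kind a 1,3-dipolar cycloaddition of a nitrile ylide to a nitrile: -57.0 kcal/mol, 23%; 165 steps of the kind a [3,3]-sigmatropic rearrangement of an allylic cyanate or thiocyanate to an isocyanate or isothiocyanate: -29.7 kcal/mol, 38%; this step's own class, 208 steps: +8.8 kcal/mol, 53%. In this step's class the bonds have come within 3 points of the class's median in eight of ten or more of the steps: so much to allow for on a next step of the class.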